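`C[C:3]#[N+:4][C-:8](c1cccc(F)c1)[CH:9]=[CH2:5]`

In the reactant as drawn, C3 bears a methyl group, while C8 bears a phenyl ring with a fluorine meta to the point of attachment and also a vinyl group, whose inner carbon is C9 and whose terminal methylene is C5. The step reads `C[C:3]#[N+:4][C-:8](c1cccc(F)c1)[CH:9]=[CH2:5]>>C[C:3]1=[N:4][C:8](c2cccc(F)c2)=[CH:9][CH2:5]1`. The step drawn here, read from left to right, is a 1,5-electrocyclisation of a C-vinyl nitrile ylide. The reactant is an open-chain species with two formal charges in one molecule: nitrogen N4 is positive, the adjacent carbon C8 is negative, and C3 and N4 share a triple bond. The product is an uncharged five-membered ring holding N4 and the four carbons C3, C5, C9 and C8. One bond is new on the product side: C3-C5 forms, joining the two ends of the chain. No bond between two atoms is lost in the drawing. C3-N4, triple in the reactant, is a double bond in the product. C9-C5 drops to a single bond, and C8-C9 rises to a double bond. C5 is the one saturated atom of the ring, a methylene group now bonded to C3. In the product the aryl group stands on a ring alkene carbon, C8, and the methyl group on the ring imine carbon, C3.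

Each reaction energy is the difference between the reactant and the product, each at its lowest located minimum: what the product side has, less what the reactant side has; the class is one in which one molecule becomes another; geometries, harmonic frequencies and energies are all computed at B3LYP-D3(BJ)/def2-SVP in the gas phase; free energies are for ideal gases at 298.15 K, each species at 1 atm. The electronic reaction energy of this step, -42.9 kcal/mol, becomes -39.3 kcal/mol in free energy: the correction amounts to +3.6 kcal/mol. This correction is made of +0.9 kcal/mol in zero-point energy and thermal enthalpy and +2.7 kcal/mol in the entropy term. Whatever the class, over 14,077 computed steps in which one molecule becomes another, the largest with 26 non-hydrogen atoms, the median correction is 0.0 kcal/mol, four in five from -1.7 kcal/mol to +2.8 kcal/mol; where no class is known, nothing is added to the electronic reaction energy; keep a margin of 2.8 kcal/mol. In this class by itself 99 steps are counted: a median correction of +3.4 kcal/mol, with four in five from +2.6 kcal/mol to +4.0 kcal/mol; this step's own correction lies inside that range. For a further step of the class: add 3.4 kcal/mol to its electronic reaction energy to obtain the one in free energy; margin 0.8 kcal/mol (how far that range reaches from its median); neither margin says how accurate a reaction energy is at this level: each measures the spread of the correction. This step by the coarser rule: -42.9 kcal/mol unchanged, against -39.3 kcal/mol from the calculation, a gap of 3.6 kcal/mol, outside that rule's margin of 2.8 kcal/mol. With the class known, -42.9 kcal/mol plus 3.4 kcal/mol comes to -39.5 kcal/mol, which leaves 0.2 kcal/mol to the computed -39.3 kcal/mol, inside the class's margin of 0.8 kcal/mol; the nearer estimate is the class's. With the geometries unchanged, a better level, ωB97M-V/def2-TZVP, gives this step an electronic reaction energy of -52.1 kcal/mol.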